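`CC[C@H:3]([SiH3:9])[C:5](C)=[O:4]>>CC/[CH:3]=[C:5](\C)[O:4][SiH3:9]`

`C[C:5](=[O:4])[C@@H:3](c1ccncc1)[SiH3:9]>>C/[C:5]([O:4][SiH3:9])=[CH:3]\c1ccncc1`

One class holds both reactions shown: taken from left to right as drawn, either one is a 1,3-shift of a silyl group from carbon to oxygen.

In the ethyl member and the 4-pyridyl member alike, the left-hand side is a ketone and the right-hand side a silyl enol ether. On the left, C5 carries a methyl group and a double bond to O4, and its neighbour C3 carries the silyl group through Si9, along with one hydrogen. On the right, C3 and C5 are joined by a double bond, and O4 stands between C5 and Si9. The right-hand side has a bond that the left-hand side lacks, Si9-O4, and the Si9-C3 bond is gone. C5-O4 drops to a single bond, and C3-C5 rises to a double bond. The one group changed is the group on C3: an ethyl group in the ethyl member, a 4-pyridyl group in the 4-pyridyl member. On both sides of both reactions it is attached directly to C3, an atom whose bonds change. The 4-pyridyl group is a six-membered ring with one nitrogen atom. It is bonded through the ring carbon opposite that nitrogen.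

Right-hand side less left-hand side, taken between the reactant and the product, each at its lowest located minimum: that is either member's reaction energy; the reaction energies compared are electronic ones, from the single level B3LYP-D3(BJ)/def2-SVP; lower means more negative or less positive, and a lower member is named only where the two differ by more than 1.0 kcal/mol; structures are not part of the comparison: reactants and products are the gas-phase ones in both media.

In the gas phase the reaction energy of the ethyl member is -5.8 kcal/mol and that of the 4-pyridyl member -8.5 kcal/mol; the 4-pyridyl member's reaction energy is the lower of the two, by 2.7 kcal/mol.

Taken in a conductor-like polarizable continuum model of acetonitrile, the reaction energy is -3.1 kcal/mol in the ethyl member's case and -6.5 kcal/mol in the 4-pyridyl member's; the difference comes to 3.4 kcal/mol, and the lower value belongs to the 4-pyridyl member.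

On paper, the 4-pyridyl member's reaction forwards and the ethyl member's backwards add up to an exchange, whose energy is the 4-pyridyl member's reaction energy less the ethyl member's.

The ethyl member's reaction energy shifts by +2.7 kcal/mol between the gas phase and the conductor-like model of acetonitrile; the 4-pyridyl member's shifts by +2.0 kcal/mol; the difference was -2.7 kcal/mol and becomes -3.4 kcal/mol: a change of 0.7 kcal/mol.

For 196 pairs from 185 reactions of the class, by size, reaction energies shift by 1.9 kcal/mol in the median and differences change by 0.4 kcal/mol; eight in ten differences change by no more than 0.7 kcal/mol; ranking is possible in the gas phase for 145 pairs: in the conductor-like model of acetonitrile the ranking comes out the same in 135, opposite in none, too close to call in 10; this pair is part of that count.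

Looking ahead to the next pair of this class, take the difference in the conductor-like model of acetonitrile to be its value in the gas phase: within 0.7 kcal/mol of that value eight times out of ten; the lower member stays the lower in 135 of 145 pairs that can be ranked; one reaction energy alone shifts by 1.9 kcal/mol in the median, at least double the 0.4 kcal/mol of a difference; the counts compare one setting with the other and give no verdict on the continuum model.

In this pair the difference changes by 0.7 kcal/mol, within the rule's 0.7 kcal/mol; and the 4-pyridyl member keeps the lower reaction energy from the gas phase to the conductor-like model of acetonitrile.

How often such an estimate holds was counted on some computed cases of the class; for further cases it may hold less often.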